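The bonds at issue in `CC[C@@:5]1(c2ccncc2)[CH2:7][C:9](=O)[O:3]1>>CC[C:5](c1ccncc1)=[CH2:7].O=[C:9]=[O:3]` are C7-C9, C5-O3, C7-C5 and O3-C9.

As drawn, from left to right, this step is a loss of carbon dioxide from a beta-lactone ([2+2] cycloreversion to an alkene).

The reactant is a single molecule built on a four-membered ring of C5, C7, C9 and O3. Within that ring, C7 joins C5 to C9 on one side, and O3 joins the same two carbons on the other. C9 is the carbonyl carbon: beyond its two ring bonds it carries a double bond to an oxygen outside the ring, an atom that bears no label. C7 is a methylene carbon, with two hydrogens beyond its ring bonds. C5 carries no hydrogen: beyond its ring bonds it bears an ethyl group and a pyridine ring, attached through the ring carbon opposite the pyridine nitrogen. These four different substituents make C5 a stereocentre, and the reactant is drawn as a single enantiomer. None of the bonds within the ethyl group or the pyridine ring is among those that change.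

C7-C9 breaks, which separates the methylene carbon from the carbonyl carbon. C5-O3 breaks, which separates the ring oxygen from the substituted carbon. The ring is opened at two opposite bonds, and its four atoms part as two pairs: C5 stays with C7, and O3 stays with C9. Every pair of atoms bonded in the products is already bonded in the reactant, so no new connection arises. C7-C5 rises to a double bond, and O3-C9 rises to a double bond. The alkene carries the ethyl group and the pyridine ring at C5 and two hydrogens at C7, and C9 now bears two double-bonded oxygens as carbon dioxide.

Both barriers count from the reactant at its lowest located minimum, at B3LYP-D3(BJ)/def2-SVP in the gas phase, with geometries and harmonic frequencies of that level; in this class one molecule passes through the saddle point.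

The energy that vibrations keep at absolute zero, the zero-point energy, differs between starting point and saddle point: that difference is added.

In electronic energy 34.5 kcal/mol, with zero-point energy 32.3 kcal/mol: this reaction's correction comes to -2.2 kcal/mol.

170 reactions of the class are counted: their median correction is -2.4 kcal/mol, and four of five run from -2.8 kcal/mol to -2.0 kcal/mol.

What to try on a further reaction of the class: take off 2.4 kcal/mol, allow a margin of 0.4 kcal/mol; at least four cases in five stayed inside that.

Here: 34.5 kcal/mol less 2.4 kcal/mol leaves 32.1 kcal/mol, against 32.3 kcal/mol computed: 0.2 kcal/mol apart, inside the margin.

How often such an estimate holds was counted on some computed cases of the class; for further cases it may hold less often.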